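Start with what the drawing settles. The dipole is `[CH2:5]=[N+:9]1CCC(=O)[N-:7]1`: C5 is the methylene carbon on the positively charged N9, and N7 is the negatively charged ring nitrogen beside the carbonyl group. The methyl member takes the alkene `C/[CH:8]=[CH:1]/C`, where C1 and C8 each carry a methyl group. The methoxy member takes `C/[CH:8]=[CH:1]/OC`, where C8 keeps its methyl group and C1 carries a methoxy group. The reaction as drawn for the methyl member is `O=C1CC[N+:9](=[CH2:5])[N-:7]1.C/[CH:8]=[CH:1]/C>>C[C@@H:8]1[CH2:5][N:9]2CCC(=O)[N:7]2[C@H:1]1C`. Two bonds form, C5-C8 and N7-C1, while C5-N9 and C8-C1 each drop to a single bond. The one change in structure therefore stands directly on a reacting atom, C1.

What should that change do? The forecaster reasoned that C5 would be the electrophilic end of the dipole. It expected the filled orbital of the alkene to feed the empty orbital of the dipole. A methoxy group on C1 would raise that filled orbital and would concentrate its density on C8. The forecaster reasoned that positive charge would build on C1 and that the oxygen lone pair would delocalize it. A methyl group on C1 should stabilize such a charge far less. The forecaster concluded that the methoxy member would have the lower barrier and guessed a figure for the gap.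

The level is ωB97M-V/def2-TZVP//B3LYP-D3(BJ)/def2-SVP in the gas phase, the energies are given in electronic energy and a barrier is counted from the separated molecules, unless something else is named. On the direction of the effect: the blind forecast that the methoxy member would have the lower barrier holds: the barrier in electronic energy above the separated molecules at ωB97M-V/def2-TZVP//B3LYP-D3(BJ)/def2-SVP in the gas phase for the methyl member, 11.1 kcal/mol, is higher than that for the methoxy member, 7.4 kcal/mol. The blind forecast of 4.0 kcal/mol for the gap by which the methoxy member would lie below the other, both barriers taken in electronic energy above the separated molecules at ωB97M-V/def2-TZVP//B3LYP-D3(BJ)/def2-SVP in the gas phase, came out 0.3 kcal/mol too large, which counts as a hit. Stated from one member to the other, the barrier in electronic energy above the separated molecules at ωB97M-V/def2-TZVP//B3LYP-D3(BJ)/def2-SVP in the gas phase of the methoxy member lies 3.7 kcal/mol below that of the methyl member. And at the level used for the geometries? The barrier in electronic energy above the separated molecules at B3LYP-D3(BJ)/def2-SVP in the gas phase for the methyl member, 6.0 kcal/mol, is higher than that for the methoxy member, 1.7 kcal/mol.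

A barrier alone says nothing about the saddle points, and those have to be examined next. The charges are IAO charges and the bond orders are of Wiberg's kind, in the IAO basis, at B3LYP-D3(BJ)/def2-SVP. The transition state is early in both members. Two quantities can be cleared up at once: the two members are about the same in the mean share of their change in bond order that the two forming bonds have made and the charge on C5, all at the transition state.

The methoxy group stands on C1. The next bond to ask about is N7-C1. How does it stand against C5-C8 in the methoxy member? C5-C8 is further along than N7-C1 at the transition state of the methoxy member. How evenly do the two forming bonds change in each member? The synchronicity at the transition state of the methoxy member, 0.63, is smaller than that at the transition state of the methyl member, 0.82. Where does the step end? The reaction energy in electronic energy between the separate, relaxed molecules of the two sides at ωB97M-V/def2-TZVP//B3LYP-D3(BJ)/def2-SVP in the gas phase for the methyl member, -46.3 kcal/mol, and that for the methoxy member, -47.0 kcal/mol, are about the same.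

That leaves the charges on the alkene carbons and on the nitrogen that attacks C1. What does the atom carrying the change show? The charge on C1 at the transition state of the methoxy member, 0.12 e, is more positive than that at the transition state of the methyl member, -0.07 e. And its neighbour in the alkene? The charge on C8 at the transition state of the methoxy member, -0.19 e, is more negative than that at the transition state of the methyl member, -0.16 e. Then there is the other end of the dipole. The charge on N7 at the transition state of the methoxy member, -0.35 e, is more negative than that at the transition state of the methyl member, -0.31 e. Does the barrier go along with the charge on N7 at the transition state?

In this pair the lower barrier in electronic energy above the separated molecules at ωB97M-V/def2-TZVP//B3LYP-D3(BJ)/def2-SVP in the gas phase goes with the more negative charge on N7 at the transition state.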